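Start with the neighbours of the bond you asked about, the link between the pyrimidine ring and the chlorinated benzene ring: `CN[C:1](=O)[NH:2][c:8]1[cH:10]nc(NCCNc2ccc([N+]([O-])=[O:4])c(N)n2)[n:6][c:12]1-[c:13]1[c:7]([Cl:3])cc(Cl)c[cH:11]1`. Next to the axis, N6 is bare, C8 bears a nitrogen substituent, C11 bears a hydrogen and C7 bears a chlorine. The pyrimidine carries a urea group through N2, with H2 sitting on that nitrogen and the carbonyl and a methylamino end beyond it. The other chlorine on the benzene ring lies away from the bond. From the carbon between the ring nitrogens of the pyrimidine, a diamine chain runs out to an aminopyridine, and that far ring carries the nitro group holding O4. The motion is a biaryl-type turn through the plane. The drawing gives us the bonds and leaves the path open. The neural network potential OrbMol v2 provided both geometries and energies. Which edge of each ring meets which on the way through? How far does the turn go at each stage? Which atoms come nearest each other as the rings pass? Do the bond and the angles at C13 give way? Does H2 find O4 at the far end of the chain? Does the urea stay still? And what does the passage cost in energy?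

Take the path in order. At the transition state C8 faces C11 and N6 faces C7. The twist about C12-C13 is about 55° in the form it leaves, 9° in the transition structure and about 45° in the form it reaches. At the saddle point the dihedral angle C8-C12-C13-C7 comes to 173°. Now look at the contacts. Where C8 passes C11, H2···H11 closes to 2.01 Å at the saddle; where N6 passes C7, the nearest approach is N6···Cl3 at 2.83 Å. Then check the frame around the axis. In the form it leaves the angle C12-C13-C7 is 123°, at the transition state 125°, in the form it reaches 126°; C12-C13 measures 1.50 Å in the transition state, against 1.49 Å in the form it leaves and 1.49 Å in the form it reaches. The potential was built to copy ωB97M-V with def2-TZVPD. Now look out along the chain. At the saddle point H2···O4 measures 2.1 Å; it is 4.6 Å in the form it leaves and 2.2 Å in the form it reaches. N2-C8 turns as well on the way.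

For the energies, read the scale first. Gas-phase electronic energy is meant, counted from the first minimum. Crossing takes an 8.3 kcal/mol barrier. The path began from one starting conformer. Over the whole turn, the end lies at 0.6 kcal/mol against the start, which counts as level. The rings also offer a second way round. The passage with C8 facing C7 was not computed.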